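`CC[C:3](=[O:7])[N-:2][N+:1]#[C:4]c1ccccc1`

How far has the new C4-O7 bond come by the time this molecule crosses its saddle point? Let us put the drawing on the board: `CC[C:3](=[O:7])[N-:2][N+:1]#[C:4]c1ccccc1>>CC[c:3]1[o:7][c:4](-c2ccccc2)[n:1][n:2]1`. The step drawn here, read from left to right, is a ring closure of an N-acyl nitrile imine to a 1,3,4-oxadiazole.

We start on the left. An ethyl group sits on C3, which also carries the carbonyl oxygen O7 and is bonded to N2, the atom with the formal negative charge. N2 is bonded to N1, the atom with the formal positive charge, and N1 is triple-bonded to C4, which bears the phenyl group. On the right stands a five-membered ring with the ethyl and phenyl groups as its two substituents. One bond forms, C4-O7. In the drawing, C3-O7 drops to a single bond, C4-N1 drops to a double bond and N2-C3 rises to a double bond.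

So what do we ask of the transition state? How far apart are the two closing atoms, and where do the neighbouring bonds stand? Bond orders are Wiberg bond orders in the IAO basis and charges are IAO charges, at B3LYP-D3(BJ)/def2-SVP. The optimised saddle point has a C4-O7 distance of 2.32 Å at the transition state and a C4-O7 bond order of 0.21. In the finished ring we find a C4-O7 distance of 1.36 Å at the product end of the path. C4-O7 has made 16% of its change in bond order at the transition state. The neighbouring bonds show an N2-C3 bond order of 1.23, a C4-N1 bond order of 2.22 and a C3-O7 bond order of 1.62. This is an early transition state, and the path runs in one stage.

What happens to the charge on the two atoms that meet? At the carbon we set a charge of 0.10 e on C4 at the reactant end of the path beside a charge of 0.19 e on C4 at the transition state. At the oxygen we set a charge of -0.48 e on O7 at the reactant end of the path beside a charge of -0.47 e on O7 at the transition state.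

How high is the climb to this point? What follows is electronic energy with zero-point energy at PBE0-D3(BJ)/def2-SVP on geometries from B3LYP-D3(BJ)/def2-SVP in the gas phase wherever nothing else is named, with each barrier counted from the minimum at the reactant end of the path. The calculation arrives at a 6.8 kcal/mol barrier in electronic energy with zero-point energy above the minimum at the reactant end of the path at PBE0-D3(BJ)/def2-SVP//B3LYP-D3(BJ)/def2-SVP in the gas phase. And where does the step end? It ends with a reaction energy of -34.6 kcal/mol in electronic energy with zero-point energy between the minima at the two ends of the path at PBE0-D3(BJ)/def2-SVP//B3LYP-D3(BJ)/def2-SVP in the gas phase.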